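Let us look at what the forecaster has on the board: the drawn structures, the bonds that change, the level and the medium. It has no number from the calculation, neither an energy nor a length. We write the step out as it saw it: `c1([C@H](C)NC(=O)c2ccc(n(CC(NCc3ccc(F)cc3)=O)c2)=O)[nH][c:3](c(C)n1)[CH:6]=[CH2:8].C1[CH:5]CCCC1>>c1c(F)ccc(CNC(Cn2c(ccc(C(N[C@H](c3nc(C)[c:3]([nH]3)[CH:6][CH2:8][CH:5]3CCCCC3)C)=O)c2)=O)=O)c1`. As drawn, the step is an addition of a carbon radical at the methylene carbon of a vinyl arene.

Let us read the drawing. On the left, the imidazole ring carries a vinyl group on its carbon C3, made up of C6 and the methylene carbon C8, and the cyclohexyl radical has its unpaired electron on C5. On the right, C8-C5 is a new bond, C8-C6 becomes a single bond, and the unpaired electron sits on C6, next to the ring. We want two things from this drawing: how high the barrier is, and how long C8-C5 is at the transition state.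

The forecaster reasoned that the cyclohexyl radical would be fairly nucleophilic and would attack the unsubstituted carbon C8. It thought that the electron-rich imidazole ring would offer such a radical little polar help. The forecaster expected conjugation at C6 to be the ring's main contribution, and it expected the alkene to behave much like a styrene. It judged that the distant pyridone amide and fluorobenzyl parts should matter only through noncovalent contacts. The forecaster reasoned that the attraction holding the radical against the large substrate must be partly given up at the transition state, and it expected that cost to come on top of the intrinsic climb. The forecaster argued that a strongly exothermic addition should have an early transition state. It expected the forming C8-C5 bond to be long there.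

Now we turn to the calculation. For the energies, the measure is gas-phase electronic energy, from the complex of both partners. OrbMol v2 (a neural network potential) provided both energies and geometries.

How high is the climb? The computation gives a barrier of 7.1 kcal/mol. The blind forecast of 7.0 kcal/mol for the barrier came out 0.1 kcal/mol too low. For the step as a whole, we write down a reaction energy that comes to -27.8 kcal/mol from the first minimum to the last. The start is one located arrangement of the partners, in one conformer, which need not be the lowest.

Next come the bonds, picture by picture. The reactant has C8-C6 at 1.33 Å at the path's start, beside C6-C3 of length 1.45 Å at the path's start. The product shows C8-C6 at 1.49 Å at the end of the path and C6-C3 measuring 1.39 Å at the product end of the path, with C8-C5 at 1.55 Å in the path's last minimum. Between these two pictures stands the transition state, with C8-C6 measuring 1.36 Å at the saddle and C6-C3 measuring 1.44 Å at the saddle. The new bond in this picture gives us C8-C5 measuring 2.33 Å at the saddle point. The guess of 2.32 Å for C8-C5 ended up 0.01 Å too short. The potential mimics ωB97M-V/def2-TZVPD.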